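The forecaster could see the two drawn molecules, the product, the list of bonds that change, and the note that six reacting atoms form an endo ring at the transition state. It could see no energy, no distance and no charge. The whole step is `C/[CH:9]=[CH:1]/[CH:4]=[CH:5]/Cl.FC(F)(F)[CH:2]=[O:6]>>C[C@H:9]1[CH:1]=[CH:4][C@@H:5](Cl)[O:6][C@H:2]1C(F)(F)F`, and partner A is `C/[CH:9]=[CH:1]/[CH:4]=[CH:5]/Cl`, which bears C1, C4, C5 and C9, and partner B is `[O:6]=[CH:2]C(F)(F)F`, which bears C2 and O6. As drawn, C9 carries a methyl group, C5 carries the chlorine, and C2 carries the trifluoromethyl group. C9-C2 forms and C5-O6 forms, and the product is a six-membered ring with one oxygen in it.

The forecaster reasoned that C2 should be a strongly electrophilic carbon, since it bears the trifluoromethyl group and is joined to oxygen. It reasoned that the chlorine on C5 would push electron density toward the remote end of the four-carbon chain, and, probably mistakenly, that the methyl group would add a little at the same carbon; a methyl group on C9 tends instead to push π density toward C1 and C5. The forecaster concluded that C9 and C2 would pair up readily, so this contact should already be tight at the transition state. The other contact was expected to join two atoms that both carry plenty of electron density, so the forecaster thought that it would still be stretched out at that point. For the barrier, the forecaster argued that the trifluoromethyl group should make the aldehyde very reactive. It also thought that the substituents on both ends of the chain would have to bend away, and that the endo arrangement would add some cost. With one contact tight and the other open, the forecaster judged that the geometry would look like neither side of the reaction, and its guess for the position of the transition state was central.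

Now to the calculation, starting with the geometry of the saddle point. The optimised structure has C9-C2 at 1.98 Å at the transition state. The forecast of 2.05 Å for C9-C2 is 0.07 Å longer than the calculated value and counts as a hit. For the carbon-oxygen contact the same structure has C5-O6 at 2.11 Å. On this second distance, the forecast of 2.62 Å for C5-O6 is 0.51 Å longer than the calculated value. For scale, the finished ring has C9-C2 at 1.54 Å at the product end of the path and C5-O6 at 1.38 Å.

How far along are the bonds in terms of electrons? A word on definitions: the charges are IAO charges and the bond orders are of Wiberg's kind, in the IAO basis, at B3LYP-D3(BJ)/def2-SVP. By that count C9-C2 has covered 49% of the way to its product bond order at the transition state, while C5-O6 has covered 28% of the way to its product bond order. The motion along the reaction coordinate belongs to a single imaginary frequency of 505i cm-1, and of the stretching of the two forming bonds in the imaginary mode, C9-C2 makes up 73%. Charge moves between the molecules as well: partner A has given up 0.30 e of charge at the transition state. Pooling both new bonds, on average the two forming bonds stand at 39% of their change in bond order at the transition state. As to where the saddle point sits along the way, the blind forecast that the transition state would be central does not hold: the transition state is early.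

What remains is the height of the climb. On conventions, barriers are counted from the separated molecules; unless something else is named they are given in electronic energy, in the gas phase, at ωB97M-V/def2-TZVP//B3LYP-D3(BJ)/def2-SVP. The cost can be split by molecule at the level of the geometry: the 24.8 kcal/mol of electronic energy to distort partner A, the 17.0 kcal/mol of electronic energy to distort partner B and the electronic interaction energy of -30.2 kcal/mol between them add up to the barrier of 11.6 kcal/mol in electronic energy above the separated molecules at B3LYP-D3(BJ)/def2-SVP in the gas phase. A continuum of acetonitrile was tried too, and going from the gas phase to the SMD (solvation model based on density) continuum model of acetonitrile at B3LYP-D3(BJ)/def2-SVP, in electronic energy, moves the barrier, counted from the separated molecules, by 0.4 kcal/mol, which counts as about the same. The product side lies at a reaction energy in electronic energy between the separate, relaxed molecules of the two sides at ωB97M-V/def2-TZVP//B3LYP-D3(BJ)/def2-SVP in the gas phase that comes to -32.9 kcal/mol. With the reference method, the approach of the two molecules meets a 17.3 kcal/mol barrier in electronic energy above the separated molecules at ωB97M-V/def2-TZVP//B3LYP-D3(BJ)/def2-SVP in the gas phase. The blind forecast of 22.0 kcal/mol for the barrier in electronic energy above the separated molecules at ωB97M-V/def2-TZVP//B3LYP-D3(BJ)/def2-SVP in the gas phase lies 4.7 kcal/mol over the calculated value.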